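In `CC(C)OC/[CH:7]=[O+:1]/[BH3-:3]>>CC(C)OC[CH2:7][O:1][BH2:3]`, the left side has a boron bearing three hydrogens, H3 among them, on O1, and O1 is doubly bonded to C7. C7 carries one hydrogen and a methylene group, and that methylene is joined through an ether oxygen to an isopropyl group. The step drawn here, read from left to right, is a hydride shift from boron to carbon in the Lewis adduct of a borane and a carbonyl compound. The molecule on the left is the adduct of borane with isopropoxyacetaldehyde, with a formal positive charge on O1 and a formal negative charge on B3. The molecule on the right is a neutral alkoxyborane: B3 bears two hydrogens and is bonded to O1, and O1 is bonded to C7. H3-C7 is the new bond, and B3-H3 is lost: H3 passes from B3 to C7. C7-O1 drops to a single bond. On that side C7 is a methylene carbon, and the chain on O1 runs through a further methylene group to the ether oxygen and the isopropyl group. By reaction energy is meant the difference between the reactant and the product, each at its lowest located minimum; only the level of the energy changes: the geometries are those of B3LYP-D3(BJ)/def2-SVP; the energies are electronic, in the gas phase. From B3LYP-D3(BJ)/def2-SVP to B3LYP-D3(BJ)/def2-TZVP this step's reaction energy goes from -41.1 kcal/mol to -39.7 kcal/mol: a shift of +1.4 kcal/mol. In this class, with 253 steps counted, the median shift is +1.1 kcal/mol, with eight of ten between +0.3 kcal/mol and +1.5 kcal/mol; this step, one of those counted, lies inside that span. Given a further step of the class, the estimate of the reaction energy at B3LYP-D3(BJ)/def2-TZVP is the value at B3LYP-D3(BJ)/def2-SVP plus 1.1 kcal/mol; the margin is 0.8 kcal/mol, as far as that span reaches from the median; the margin tells how well the one level can stand in for the other in this class, not how accurate either is. Applied to this step, the rule turns -41.1 kcal/mol into -40.0 kcal/mol (plus 1.1 kcal/mol); at B3LYP-D3(BJ)/def2-TZVP the calculation gives -39.7 kcal/mol, a gap of 0.3 kcal/mol, inside the margin.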